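Start with what is drawn in `CO[C:3](=[CH2:1])[O:7][CH2:6]/[CH:5]=[CH:2]/Oc1ccccc1`. C3 carries a methoxy group and O7, and it is double-bonded to the methylene end C1. O7 leads on to C6, a methylene carbon, and C6 is joined to C5. C5 is double-bonded to C2, and C2 carries a phenoxy group through its oxygen. That C5-C2 double bond is drawn trans.

The reaction as drawn is `CO[C:3](=[CH2:1])[O:7][CH2:6]/[CH:5]=[CH:2]/Oc1ccccc1>>CO[C:3]([CH2:1][C@@H:2](Oc1ccccc1)[CH:5]=[CH2:6])=[O:7]`.

C1-C2 forms and O7-C6 breaks. Along the way C3-O7 rises to a double bond, C6-C5 rises to a double bond, C1-C3 drops to a single bond and C5-C2 drops to a single bond. In the product, C2 is bonded to the phenoxy oxygen, to C1 and to C5.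

The two paths do not differ in these bonds. Both run through a ring of six atoms, C1, C3, O7, C6, C5 and C2, and both end in the same product. They go by the names boat and chair. At the saddle point of one, the six atoms lie roughly as in the boat form of cyclohexane; at that of the other, roughly as in the chair form.

From the structures one would expect the usual preference for a chair ring over a boat ring. The forecaster thought that the trans double bond would place the phenoxy group comfortably in the chair. In the boat the phenoxy oxygen should be pushed toward the methoxy-bearing end of the ring, and its lone pairs should repel the oxygens there. The forecaster reasoned that no ring fusion or other constraint would give the boat any relief. The forecaster expected that the chair path would have the lower barrier, and that these interactions would make the gap slightly larger than the usual one.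

The setting, unless another is named: electronic energy, ωB97M-V/def2-TZVP//B3LYP-D3(BJ)/def2-SVP, the gas phase, with a barrier measured from the reactant at its lowest located minimum. On the barriers themselves, the blind forecast that the chair path would have the lower barrier holds: the barrier in electronic energy above the reactant at its lowest located minimum at ωB97M-V/def2-TZVP//B3LYP-D3(BJ)/def2-SVP in the gas phase on the boat path, 24.9 kcal/mol, is higher than that on the chair path, 23.1 kcal/mol. Now the size of the separation: the blind forecast of 4.0 kcal/mol for the gap by which the chair path would lie below the other, both barriers taken in electronic energy above the reactant at its lowest located minimum at ωB97M-V/def2-TZVP//B3LYP-D3(BJ)/def2-SVP in the gas phase, came out 2.2 kcal/mol too large.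

The chair path is favoured over the boat path, of the paths computed. As computed, the barrier in electronic energy above the reactant at its lowest located minimum at ωB97M-V/def2-TZVP//B3LYP-D3(BJ)/def2-SVP in the gas phase of the chair path lies 1.8 kcal/mol below that of the boat path. For the overall step, the reaction energy in electronic energy between the reactant and the product, each at its lowest located minimum at ωB97M-V/def2-TZVP//B3LYP-D3(BJ)/def2-SVP in the gas phase on the boat path, -35.0 kcal/mol, and that on the chair path, -35.0 kcal/mol, are about the same.

What do the two saddle points look like? Bond orders are Wiberg bond orders in the IAO basis, at B3LYP-D3(BJ)/def2-SVP. The transition state is early in both paths. The two paths are about the same in the mean share of their change in bond order that the two forming and breaking bonds have made and the synchronicity, all at the transition state.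

Take the boat path: its saddle point has lengths of 2.62 Å for C1-C2 and 1.97 Å for O7-C6 at the boat transition state. Bond by bond, at the boat transition state, O7-C6 is further along than C1-C2.

Now the chair path, whose saddle point has lengths of 2.56 Å for C1-C2 and 1.93 Å for O7-C6 at the chair transition state. Here too, O7-C6 is further along than C1-C2 at the chair transition state.

Setting the forming bonds side by side, C1-C2 at the boat transition state, 2.62 Å, is longer than that bond at the chair transition state, 2.56 Å. For the other ring bond, O7-C6 at the chair transition state, 1.93 Å, is shorter than that bond at the boat transition state, 1.97 Å.

For comparison, the barrier in electronic energy above the reactant at its lowest located minimum at B3LYP-D3(BJ)/def2-SVP in the gas phase on the boat path, 18.5 kcal/mol, and that on the chair path, 17.9 kcal/mol, are about the same.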